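In `C[C:3]#[N+:7][CH2-:2]`, a methyl group sits on C3, and C3 is drawn with a triple bond to N7, which carries a positive formal charge. The other neighbour of N7 is C2, a methylene end that carries a negative formal charge and has no substituent beyond its two hydrogens. The reacting chain of this molecule is therefore C3, N7 and C2, with the methyl group on one end and hydrogens alone on the other. In `CN(C)[CH:5]=[CH2:6]`, C5 and C6 are joined by a carbon-carbon double bond. C5 bears one hydrogen and a dimethylamino group, whose nitrogen is attached directly to the reacting carbon and carries two methyl groups. C6 is a methylene end with two hydrogens and no substituent. The whole change is written `C[C:3]#[N+:7][CH2-:2].CN(C)[CH:5]=[CH2:6]>>CN(C)[C@@H:5]1[C:3](C)=[N:7][CH2:2][CH2:6]1`. Two bonds form: C3-C5 joins the carbon with the methyl group to the carbon with the dimethylamino group, and C2-C6 joins the two methylene ends. In the same step, C5-C6 drops to a single bond. The product is `CN(C)[C@@H:5]1[C:3](C)=[N:7][CH2:2][CH2:6]1`. It contains a five-membered ring made of four carbons and one nitrogen. Around this ring the atoms run C3, N7, C2, C6, C5 and back to C3. The methyl group stays on C3, and the ring's one double bond joins this carbon to the ring nitrogen N7. The dimethylamino group stays on C5, beside C3, so the two groups end up on neighbouring ring carbons. C5 keeps its hydrogen and is a stereocentre as drawn. C2 and C6 are now adjacent ring methylene groups, and the product carries no formal charges.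

This reaction's class has a card, which rests on 36 reactions of our own computing; each is, as drawn, a 1,3-dipolar cycloaddition of a nitrile ylide to an alkene, and has a path that joins its two ends; all of them are computed here along the path that bonds the substituted carbon of the alkene to the nitrile carbon of the dipole, and pair a nitrile ylide with a 1,1-disubstituted alkene or a monosubstituted alkene. At ωB97M-V/def2-TZVP//B3LYP-D3(BJ)/def2-SVP in the gas phase, all energies are electronic; a barrier counts from the separated molecules. On the card the middle eight tenths of the barriers run from 0.2 kcal/mol to 10.2 kcal/mol, around a median of 4.7 kcal/mol. As an estimate for a member left out, the median of the others has a mean absolute error of 3.7 kcal/mol; for 22% of the members it lies within two kcal/mol. The card's estimate for this reaction, made without it, comes to 4.6 kcal/mol. The barrier from the calculation itself is 11.3 kcal/mol. Among the card's barriers this one lies over the upper end of the span that holds eight of ten. The estimate missed by 6.7 kcal/mol, too low; that is larger than the card's mean error of 3.7 kcal/mol. At the saddle point, for C3-C5 the card's middle eight tenths run from 2.39 Å to 2.56 Å, the card's estimate is 2.48 Å, the calculated length 2.35 Å; for C2-C6 the card's middle eight tenths run from 2.36 Å to 2.51 Å, the card's estimate is 2.44 Å, the calculated length 2.48 Å. As judged by how far its bonds have changed, the saddle point is early.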